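`C[C@H:8]1[CH2:3][C:7](C(F)F)=[N:4]1>>C/[CH:8]=[N:4]/[C:7](C(F)F)=[CH2:3]`

`C[C@@H:8]1[CH2:3][C:7](CC#N)=[N:4]1>>C/[CH:8]=[N:4]/[C:7](CC#N)=[CH2:3]`

The two reactions shown share their class: either one, taken from left to right as drawn, is a four-electron ring opening of a 1-azetine.

One group is what differs between the two structures: C7 carries a difluoromethyl group in the difluoromethyl member and a cyanomethyl group in the cyanomethyl member. On the left-hand side of each reaction stands a four-membered ring with one nitrogen, one carbon-nitrogen double bond and a methyl group on the ring carbon bonded to that nitrogen. On the right-hand side stands an open chain with no ring, a carbon-carbon double bond at a methylene end and a carbon-nitrogen double bond at the methyl-bearing end. In both members C3-C8 breaks. C3-C7 rises to a double bond. N4-C8 rises to a double bond. C7-N4 drops to a single bond. On both sides the changed group stands on C7, an atom whose bonds change, and C7 is bonded to C3 and N4.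

Only the medium changes; the reaction energies stay electronic and at B3LYP-D3(BJ)/def2-SVP; structures are not part of the comparison: reactants and products are the gas-phase ones in both media; lower means more negative or less positive, and a lower member is named only where the two differ by more than 1.0 kcal/mol; either member's reaction energy is a difference between the reactant and the product, each at its lowest located minimum: right-hand side less left-hand side.

In the gas phase, -8.7 kcal/mol is computed as the reaction energy of the difluoromethyl member, -7.5 kcal/mol as that of the cyanomethyl member, so that the difluoromethyl member lies 1.2 kcal/mol lower.

In a conductor-like polarizable continuum model of acetonitrile the reaction energy of the difluoromethyl member is -8.4 kcal/mol and that of the cyanomethyl member -6.6 kcal/mol: the difluoromethyl member is lower in reaction energy by 1.8 kcal/mol.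

Subtracting the difluoromethyl member's reaction energy from the cyanomethyl member's gives the energy of a formal exchange: the cyanomethyl member's reaction forwards, the difluoromethyl member's backwards.

On going from the gas phase to the conductor-like model of acetonitrile the reaction energy of the difluoromethyl member shifts by +0.3 kcal/mol, the one of the cyanomethyl member by +0.9 kcal/mol; with its sign, the difference is +1.2 kcal/mol before and +1.8 kcal/mol after the change, 0.6 kcal/mol apart.

For this class the count runs over 313 pairs, which draw on 264 reactions: by size, reaction energies shift by 0.9 kcal/mol in the median and differences change by 0.4 kcal/mol; eight in ten differences change by no more than 0.8 kcal/mol; a lower member can be named in the gas phase in 232 pairs: in the conductor-like model of acetonitrile the same member is lower in 218, the other in none, and the call is too close in 14; this pair was itself counted.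

For one more pair from the class, take the difference in the conductor-like model of acetonitrile to be its value in the gas phase: within 0.8 kcal/mol of that value eight times out of ten; in 218 of the 232 ranked pairs the lower member stays the same; the 0.4 kcal/mol of a difference compares with 0.9 kcal/mol for a reaction energy on its own: at least double; the counts compare one setting with the other and give no verdict on the continuum model.

This pair's own difference changes by 0.6 kcal/mol between the two settings, within the rule's 0.8 kcal/mol; the difluoromethyl member stays the lower member, in the gas phase and in the conductor-like model of acetonitrile.

How often such an estimate holds was counted on some computed cases of the class; for further cases it may hold less often.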